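What stands on each side of `Fc1c(F)c(F)c([C@@:2]2([N+:8](=[O:5])[O-:3])CC[CH2:4]2)c(F)c1F>>[O:5]=[N:8][OH:3].Fc1c(F)c(F)c([C:2]2=[CH:4]CC2)c(F)c1F`, and which bonds between the named atoms differ from one side to the other?

Begin with the bonds: H4-O3 has to form, while H4-C4 and C2-N8 have to break. As drawn, from left to right, this step is a five-centre loss of nitrous acid from a nitroalkane.

On the left stands one molecule, `[O:5]=[N+:8]([O-:3])[C:2]1(c2c(F)c(F)c(F)c(F)c2F)CC[CH2:4]1`, a cyclobutane that carries a nitro group and a pentafluorophenyl ring on the same ring carbon. That carbon is C2, and the nitro group is joined to it through N8. Inside the nitro group, N8 bears the formal positive charge and O3 the formal negative charge, and O5 is the oxygen drawn with a double bond to N8. C4 is a ring methylene carbon directly bonded to C2, and H4 is one of its two hydrogens.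

On the right stand two separate molecules. One of them is `[O:5]=[N:8][OH:3]`, nitrous acid, in which O3 bears the former H4 and neither N8 nor O3 carries a formal charge. The hydrogen lost from C4 is the one that O3 gains, and O3 belongs to the group lost from the neighbouring carbon C2. The other molecule is `Fc1c(F)c(F)c([C:2]2=[CH:4]CC2)c(F)c1F`, a cyclobutene bearing the pentafluorophenyl ring on one of its alkene carbons. C4-C2 rises to a double bond, with C4 now bearing a single hydrogen.

A reaction energy here is the product side's energy less the reactant side's, taken between the separate, relaxed molecules of the two sides; the geometries, the harmonic frequencies and the energies all come from one level, B3LYP-D3(BJ)/def2-SVP in the gas phase; throughout this class one molecule becomes two; each species counts as an ideal gas at 1 atm, 298.15 K. In electronic energy the reaction energy is 23.9 kcal/mol, in free energy 7.8 kcal/mol: this step's correction comes to -16.1 kcal/mol. By itself the entropy term is -12.9 kcal/mol: each of the two products has translation and rotation of its own, where the one reactant had a single share; zero-point energy and thermal enthalpy make up the other -3.2 kcal/mol of the correction. Class aside, over 8,144 computed steps in which one molecule becomes two, none larger than 24 non-hydrogen atoms, the corrections centre on a median of -15.1 kcal/mol, with four in five between -17.1 kcal/mol and -13.3 kcal/mol; for a similar step of a class not counted here: take 15.1 kcal/mol off its electronic reaction energy; margin 2.0 kcal/mol. The margin is too narrow for some kinds of splitting, though, which take off about 18 kcal/mol. Narrowed to this class (66 counted steps) the median correction is -16.3 kcal/mol and four in five fall between -17.2 kcal/mol and -15.7 kcal/mol; this step lies inside that range. The class's rule gives a further step's reaction energy in free energy as its electronic reaction energy less 16.3 kcal/mol, give or take 0.9 kcal/mol, that range's farthest reach from its median; the two margins come from how far the corrections scatter; the error of the level itself is in neither. Worked on this step, the rule by the count of molecules gives 8.8 kcal/mol; computed: 7.8 kcal/mol; 1.0 kcal/mol apart, inside the count's margin of 2.0 kcal/mol. By the class's rule the estimate is 23.9 kcal/mol less 16.3 kcal/mol, or 7.6 kcal/mol: a gap of 0.2 kcal/mol to the computed 7.8 kcal/mol, inside that rule's margin of 0.9 kcal/mol; here the class's rule comes nearer.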